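The ethyl member is drawn as `CC(C)/[CH:2]=[S+:6]/[O-:5].CC[C:4](C)=[CH2:1]>>CC[C@:4]1(C)[C@H:2](C(C)C)[S:6][O:5][CH2:1]1`, and the 3-furyl member as `CC(C)/[CH:2]=[S+:6]/[O-:5].C[C:4](c1ccoc1)=[CH2:1]>>CC(C)[C@H:2]1[S:6][O:5][CH2:1][C@@:4]1(C)c1ccoc1`. As drawn, from left to right, either reaction is a 1,3-dipolar cycloaddition of a sulfine (a thiocarbonyl oxide) to an alkene.

In the ethyl member and the 3-furyl member alike, the dipole is the same sulfine: C2 carries one hydrogen and an isopropyl group and is double-bonded to S6, which bears a formal positive charge, and S6 is bonded to O5, which bears a formal negative charge. The partner in both is a terminal alkene: C1 is an unsubstituted methylene end, double-bonded to C4, and C4 carries a methyl group and one further group. Two bonds form, C2-C4 and O5-C1, and no bond is drawn as broken. C2-S6 drops to a single bond, as does C4-C1, and the formal charges on S6 and O5 are absent from the products. The one group that is changed is the further group on C4: an ethyl group in the ethyl member, and in the 3-furyl member a furan ring bonded through a ring carbon that is not adjacent to the ring oxygen. This group sits directly on C4, a reacting atom that receives a new bond. Each product is a saturated five-membered ring closed through C2, S6, O5, C1 and C4, in that order. In it, C2 keeps the isopropyl group, and C4 is a quaternary carbon bearing the methyl group and the changed group.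

Every barrier below is computed at B3LYP-D3(BJ)/def2-SVP in the gas phase; the geometries come from B3LYP-D3(BJ)/def2-SVP for both kinds of energy, the harmonic frequencies from the same level; either member's barrier starts from the separated molecules; gaps of 1.0 kcal/mol or less are left uncalled; 298.15 K and 1 atm, ideal gas, are the conditions of the free energies; at the saddle point the two molecules move as one: of two molecules' translation and rotation only one molecule's is left, and the free energy counts that loss where the electronic energy does not. The ethyl member's barrier stands at 12.5 kcal/mol and the 3-furyl member's at 8.6 kcal/mol in electronic energy; the 3-furyl member's is the lower by 3.9 kcal/mol. In free energy the barrier is 27.6 kcal/mol for the ethyl member and 23.9 kcal/mol for the 3-furyl member, a gap of 3.7 kcal/mol with the 3-furyl member as the lower. Between electronic energy and free energy the two barriers move by +15.1 kcal/mol (the ethyl member) and +15.3 kcal/mol (the 3-furyl member); the gap between the two, counted as the 3-furyl member's barrier less the ethyl member's, changes from -3.9 kcal/mol to -3.7 kcal/mol, by 0.2 kcal/mol. With 436 pairs of 356 reactions of this class counted, 14.8 kcal/mol is the median size of a barrier's move and 0.4 kcal/mol that of a gap's; eight of ten gaps move by 0.8 kcal/mol or less; of the 297 pairs whose gap is called in electronic energy, the order in free energy is the same in 245, the reverse in none and too close to call in 52; this pair is among those counted. As for a further pair of this class, the gap in free energy is estimated as the gap in electronic energy, plus or minus 0.8 kcal/mol in eight cases of ten; against a gap's 0.4 kcal/mol, a barrier's own median move is 14.8 kcal/mol: twice as much or more; these numbers leave aside how near the harmonic treatment comes to the truth. This pair's gap moves by 0.2 kcal/mol, within the allowance of 0.8 kcal/mol; the 3-furyl member has the lower barrier in electronic energy and in free energy alike: the order holds.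

How often such an estimate holds was counted on some computed cases of the class; for further cases it may hold less often.

The def2-SVP basis is too small for the bonds of oxidised sulfur. Outside that comparison, on the same geometries, the more reliable ωB97M-V/def2-TZVP gives electronic barriers of 24.1 kcal/mol for the ethyl member and 20.7 kcal/mol for the 3-furyl member.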